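`C[SiH:2](C)[CH2:5][C:3](C1OCCO1)=[O:9]`

I start with what is drawn. Si2 carries two methyl groups and a hydrogen. Si2 sits on C5, a methylene carbon. C5 is joined to C3, the carbonyl carbon. C3 bears O9 as its carbonyl oxygen. C3 also carries a ring. That ring has five members, two of them oxygen. Here is the step: `C[SiH:2](C)[CH2:5][C:3](C1OCCO1)=[O:9]>>C[SiH:2](C)[O:9][C:3](C1OCCO1)=[CH2:5]`. As drawn, from left to right, this step is a 1,3-shift of a silyl group from carbon to oxygen. Now I fix the bond changes. Si2-O9 forms. Si2-C5 breaks. C5-C3 rises to a double bond. C3-O9 drops to a single bond.

Next I take the forecaster's reasoning. The forecaster pictured silicon in contact with C5 and O9 in one bridged arrangement. It reasoned that silicon would tolerate that arrangement well. The forecaster thought that the small silicon would readily reach for the oxygen lone pair. The forecaster expected Si2-O9 to run ahead of Si2-C5. It reasoned that silicon would bind O9 and only then release C5. The forecaster argued that trading a silicon-carbon bond for a stronger silicon-oxygen bond would make the step distinctly exothermic. It concluded that the transition state would lie midway. The forecaster expected a single passage over one barrier. The forecaster assumed that the ring on C3 would trim that barrier a little.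

Now I follow the path from the reactant end. Barriers are counted from the minimum at the reactant end of the path; unless something else is named they are given in electronic energy, in the gas phase, at B3LYP-D3(BJ)/def2-SVP. Bond orders are Wiberg bond orders in the IAO basis. I watch Si2 and its two partners, O9 and C5. 25% into the stretch of the path in which the bonds change, the electronic energy at B3LYP-D3(BJ)/def2-SVP in the gas phase stands at 21.3 kcal/mol above the minimum at the reactant end of the path; Si2-O9 is 2.25 Å long (bond order 0.15), Si2-C5 is 2.01 Å long (0.72).

Where does the transition state lie? The transition state lies at 55% of the stretch of the path in which the bonds change. On its character: the blind forecast that the transition state would be central holds: judged by how far the bond changes have come at the transition state, 54% on average (under 40% early, over 60% late), the transition state is central; the per cent of the stretch says where it lies on the way, which is another measure.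

Do Si2-O9 and Si2-C5 change together, or one after the other? Si2-O9 reaches half of its change at 54% of the stretch of the path in which the bonds change, and Si2-C5 reaches half of its change at 52% of that stretch. The blind forecast that Si2-O9 would change before Si2-C5 along the path stays open: the calculation does not settle it.

How high is the climb? The calculation arrives at a 29.8 kcal/mol barrier in electronic energy above the minimum at the reactant end of the path at ωB97M-V/def2-TZVP//B3LYP-D3(BJ)/def2-SVP in the gas phase. For the path itself I have a 33.0 kcal/mol barrier in electronic energy above the minimum at the reactant end of the path at B3LYP-D3(BJ)/def2-SVP in the gas phase. The blind forecast of 27.0 kcal/mol for the barrier in electronic energy above the minimum at the reactant end of the path at B3LYP-D3(BJ)/def2-SVP in the gas phase was 6.0 kcal/mol too low.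

And the shape of the path? The blind forecast that the path would run in one stage holds: along the path the bonds change in one stage.

I go back to Si2-O9 and Si2-C5 once more. 99% into the stretch of the path in which the bonds change, the electronic energy at B3LYP-D3(BJ)/def2-SVP in the gas phase stands at 11.6 kcal/mol above the minimum at the reactant end of the path; Si2-O9 is 1.77 Å long (bond order 0.69), Si2-C5 is 2.75 Å long (0.03). The point at 99% of that stretch is not the path's end: its energy stands 22.3 kcal/mol above the minimum at the product end of the path. The step shows a reaction energy in electronic energy between the minima at the two ends of the path at B3LYP-D3(BJ)/def2-SVP in the gas phase that comes to -10.7 kcal/mol.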